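Study notes on one step, so I can find my way back to it later: `O=S(=O)(c1ccccc1)/[CH:9]=[CH:8]/[CH:1]=[CH2:3].FC(F)[CH:2]=[O:6]>>O=S(=O)(c1ccccc1)[C@@H:9]1[CH:8]=[CH:1][CH2:3][O:6][C@H:2]1C(F)F`.

The forecaster thought straight away that this pairing would be electronically mismatched. The step drawn here, read from left to right, is a hetero-Diels-Alder reaction of a diene with a heterodienophile. Partner A is `[CH2:3]=[CH:1]/[CH:8]=[CH:9]/S(=O)(=O)c1ccccc1`, which bears C1, C3, C8 and C9, and partner B is `[O:6]=[CH:2]C(F)F`, which bears C2 and O6.

First, what the drawing alone says. The phenylsulfonyl group is on C9, and C3 is the methylene end of partner A. C2 is the aldehyde carbon of partner B and carries the difluoromethyl group, and O6 is the carbonyl oxygen. Two bonds form, C9-C2 and C3-O6, and they close a six-membered ring that runs C9, C8, C1, C3, O6, C2. C8-C1 rises to a double bond. C9-C8 drops to a single bond, and C1-C3 drops to a single bond. C2-O6 drops to a single bond too. The sulfonyl group stays on C9 and the difluoromethyl group stays on C2.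

Now the forecaster's line of thought. The forecaster reasoned that the sulfonyl group would drain density from the diene. It reasoned that the nucleophilic character left over should be modest and, mistakenly, that it should sit mainly at C3, which the sulfonyl group in fact makes the electrophilic end of the diene. The forecaster judged that C2 should be the electrophilic end of partner B because of the strongly withdrawing difluoromethyl group next to it. From its mistaken premise about C3, the forecaster reasoned that joining C9 to C2 would put the more electrophilic carbon next to what it took to be the less nucleophilic diene terminus. It expected neither terminus to gain a large head start, so that the two bonds would form in a balanced way. The forecaster concluded that the transition state would be central. It still expected the carbon-carbon bond to be the shorter of the two at that point. The forecaster thought that carbon-carbon bonding should run ahead of carbon-oxygen bonding, and that the oxygen lone pairs should repel the approaching diene. The forecaster reasoned that an electron-poor diene facing a carbonyl with no catalyst in the gas phase should have a harder climb than a normal all-carbon case.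

Now the calculation, starting with the bond between the two carbons. The optimised structures have C9-C2 at 1.53 Å at the product end of the path and C9-C2 at 2.15 Å at the transition state. The forecast of 2.05 Å for C9-C2 proved 0.10 Å too short, which counts as a hit.

Over to the carbon-oxygen bond, where the path closes on C3-O6 at 1.42 Å at the product end of the path and the saddle point stands with C3-O6 at 2.00 Å at the transition state. The forecast of 2.25 Å for C3-O6 proved 0.25 Å too long. The guess that the carbon-carbon bond would be the shorter at the transition state does not hold.

Next the bonding itself: by bond order is meant the Wiberg bond order in the IAO basis, by charge the IAO charge, at B3LYP-D3(BJ)/def2-SVP. The two new bonds come in with a C9-C2 bond order of 0.40 at the transition state and a C3-O6 bond order of 0.37. The old carbonyl stands with a C2-O6 bond order of 1.49. Along the chain of partner A the calculation has a C9-C8 bond order of 1.41, a C8-C1 bond order of 1.43 and a C1-C3 bond order of 1.44.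

How far along is that? C9-C2 stands at 41% of its change in bond order, and C3-O6 stands at 38% of its change in bond order. On average the two forming bonds stand at 40% of their change in bond order. The blind forecast that the transition state would be central does not hold: this is an early transition state. At the transition state, C9-C2 and C3-O6 are about equally far along. Along the path C9-C2 and C3-O6 change together, and the path has a single stage.

Where do the charges sit? On partner B, the path opens with C2 with a charge of 0.26 e at the reactant end of the path and reaches C2 with a charge of 0.12 e at the transition state. Its oxygen goes from O6 with a charge of -0.37 e at the reactant end of the path to O6 with a charge of -0.40 e at the transition state. On partner A, the methylene end opens as C3 with a charge of -0.25 e at the reactant end of the path and reaches C3 with a charge of -0.11 e at the transition state. The sulfonyl-bearing end goes from C9 with a charge of -0.38 e at the reactant end of the path to C9 with a charge of -0.40 e at the transition state.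

Now the energies. Here the level is PBE0-D3(BJ)/def2-TZVP//B3LYP-D3(BJ)/def2-SVP in the gas phase, energies are told in electronic energy and a barrier is measured from the separated molecules, save where something else is named. The transition state computed for this step is the exo one. The step as a whole comes with a reaction energy of -35.9 kcal/mol at PBE0-D3(BJ)/def2-TZVP//B3LYP-D3(BJ)/def2-SVP in the gas phase, in electronic energy, between the separate, relaxed molecules of the two sides.

What does it cost each partner to take on its saddle-point shape? The electronic distortion energy of partner A at B3LYP-D3(BJ)/def2-SVP in the gas phase, 26.0 kcal/mol, is larger than that of partner B, 12.4 kcal/mol. The 26.0 kcal/mol of electronic energy to distort partner A, the 12.4 kcal/mol of electronic energy to distort partner B and the electronic interaction energy of -26.4 kcal/mol between them add up to the barrier of 12.0 kcal/mol in electronic energy above the separated molecules at B3LYP-D3(BJ)/def2-SVP in the gas phase.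

The climb comes out as an 18.5 kcal/mol barrier at PBE0-D3(BJ)/def2-TZVP//B3LYP-D3(BJ)/def2-SVP in the gas phase, in electronic energy, above the separated molecules. The blind forecast of 27.0 kcal/mol for the barrier in electronic energy above the separated molecules at PBE0-D3(BJ)/def2-TZVP//B3LYP-D3(BJ)/def2-SVP in the gas phase proved 8.5 kcal/mol too high.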